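In the reactant `C[O:8][C:7](=[O:3])[CH:4]=[C:9](O)O` a methoxy group hangs on the ester carbon C7 through its oxygen O8. C7 also carries the carbonyl oxygen O3 and is joined to C4, a carbon with one hydrogen. C4 is drawn with a double bond to C9, and C9 bears two hydroxyl groups. In the product `C[O:8][C:9](O)(O)[CH:4]=[C:7]=[O:3]` the methoxy oxygen stands on C9, beside the two hydroxyl groups.

Which bonds must change for that? C9-O8 forms and C7-O8 breaks. C9-C4 drops to a single bond, and C7-C4 rises to a double bond. That leaves C4, C7 and O3 in a row of two double bonds. The reacting atoms O8, C7, C4 and C9 make up a ring of four atoms at the transition state.

What would one expect from the structures alone? The forecaster pictured the step as an addition of the lone pair on O8 to C9 within one molecule. It reasoned that the oxygen should attach to C9 first, and that the old bond to C7 should lengthen decisively only afterwards. The path through its one transition state was therefore expected to show two distinguishable stages. The forecaster thought that the tight ring and the lost conjugation should put the product high above the reactant, so the barrier should be large; it was mistaken in counting the ring towards the product's energy, since the ring belongs to the transition state and the product is an open chain. From the same product energy it inferred that the transition state should come late and should look like the product.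

Before any number, two conventions are needed. On energies: unless something else is named, an energy here is an electronic energy at B3LYP-D3(BJ)/def2-SVP in the gas phase, and a barrier is counted from the minimum at the reactant end of the path. On bonding, the bond orders are of Wiberg's kind, in the IAO basis.

Where does the transition state lie, and where does O8 stand between its two carbons there? In the calculation, 59% into the stretch of the path in which the bonds change, the electronic energy at B3LYP-D3(BJ)/def2-SVP in the gas phase stands at 42.4 kcal/mol above the minimum at the reactant end of the path; C9-O8 is 1.89 Å long (bond order 0.39), C7-O8 is 1.61 Å long (0.61). Now its position. The blind forecast that the transition state would be late does not hold: judged by how far the bond changes have come, the transition state is central.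

How high is the climb? The path tops out with a 42.4 kcal/mol barrier in electronic energy above the minimum at the reactant end of the path at B3LYP-D3(BJ)/def2-SVP in the gas phase. A single-point energy on the same geometries yields a 42.6 kcal/mol barrier in electronic energy above the minimum at the reactant end of the path at ωB97M-V/def2-TZVP//B3LYP-D3(BJ)/def2-SVP in the gas phase. Set against that height, the blind forecast of 50.0 kcal/mol for the barrier in electronic energy above the minimum at the reactant end of the path at B3LYP-D3(BJ)/def2-SVP in the gas phase was 7.6 kcal/mol too high.

Do the two bonds to O8 change one after the other? C9-O8 reaches half of its change at 64% of the stretch of the path in which the bonds change. C7-O8 reaches half of its change at 64% of that stretch. As for the sequence, the blind forecast that C9-O8 would change before C7-O8 along the path stays open: the calculation does not settle it.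

Does the path fall into parts? The forecast that the path would run in two stages does not hold: the path runs in one stage.

What remains to look at is the product end of the stretch, with the two distances from O8 and the energy there. In the computed path, 98% into the stretch of the path in which the bonds change, the electronic energy at B3LYP-D3(BJ)/def2-SVP in the gas phase stands at 28.5 kcal/mol above the minimum at the reactant end of the path; C9-O8 is 1.45 Å long (bond order 0.86), C7-O8 is 2.29 Å long (0.06).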